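The trimethylsiloxy member is drawn as `C[Si](C)(C)O[C@@H:7]1[CH:4]=[CH:8][C:9]1=O>>C[Si](C)(C)O/[CH:7]=[CH:4]\[CH:8]=[C:9]=O`, and the 1,3-dioxolan-2-yl member as `O=[C:9]1[CH:8]=[CH:4][C@H:7]1C1OCCO1>>O=[C:9]=[CH:8]/[CH:4]=[CH:7]\C1OCCO1`. The pair shown is made of two reactions of a single class: from left to right as drawn, an electrocyclic ring opening of a cyclobutenone to a vinylketene each time.

The one change between the two structures is the group on C7: a trimethylsiloxy group, bound through its oxygen, in the trimethylsiloxy member, and a 1,3-dioxolan-2-yl group, bound through the ring carbon between its two oxygens, in the 1,3-dioxolan-2-yl member. On the left-hand side of each reaction stands a four-membered ring of C7, C4, C8 and C9, with C9 as the ketone carbon and a double bond between C4 and C8. C7 is the saturated ring carbon, joined to both C9 and C4. On the right-hand side stands an open chain of C7, C4, C8 and C9 in that order, with C9 at its end as the ketene carbon. In both members C9-C7 breaks and the ring is gone. C4-C7 rises to a double bond, C9-C8 rises to a double bond, and C8-C4 drops to a single bond. The changed group sits directly on C7, an atom whose bonds change, on both sides: on the saturated ring carbon at the left, and on the far end of the chain from the ketene carbon at the right.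

Reactants and products keep the structures optimised at B3LYP-D3(BJ)/def2-SVP, at whichever level their energy is computed; neither the kind of energy nor the medium changes: each number is an electronic reaction energy in the gas phase; either member's reaction energy is a difference between the reactant and the product, each at its lowest located minimum: right-hand side less left-hand side; two reaction energies within 1.0 kcal/mol of each other are too close to call; otherwise the more negative one is named as the lower. At B3LYP-D3(BJ)/def2-SVP the reaction energy of the trimethylsiloxy member is -10.7 kcal/mol and that of the 1,3-dioxolan-2-yl member -4.9 kcal/mol: a difference of 5.8 kcal/mol, and the trimethylsiloxy member lies lower. At ωB97M-V/def2-TZVP the trimethylsiloxy member shows a reaction energy of -7.2 kcal/mol, the 1,3-dioxolan-2-yl member one of -1.2 kcal/mol; the trimethylsiloxy member's reaction energy is the lower of the two, by 6.0 kcal/mol. The 1,3-dioxolan-2-yl member's reaction energy less the trimethylsiloxy member's equals the energy of an exchange on paper, in which the 1,3-dioxolan-2-yl member's reaction runs forwards and the trimethylsiloxy member's backwards. Putting ωB97M-V/def2-TZVP in place of B3LYP-D3(BJ)/def2-SVP shifts the trimethylsiloxy member's reaction energy by +3.5 kcal/mol and the 1,3-dioxolan-2-yl member's by +3.7 kcal/mol; the difference between the two changes by 0.2 kcal/mol, from +5.8 kcal/mol to +6.0 kcal/mol. Within the class (350 counted pairs from 307 reactions), one reaction energy shifts by 2.2 kcal/mol and a pair's difference by 0.8 kcal/mol (median sizes); in eight pairs out of ten the difference changes by 1.4 kcal/mol at most; ranking is possible at B3LYP-D3(BJ)/def2-SVP for 259 pairs: at ωB97M-V/def2-TZVP the ranking comes out the same in 214, opposite in none, too close to call in 45; this pair is part of that count. Looking ahead to the next pair of this class, the difference at ωB97M-V/def2-TZVP can be put equal to the one at B3LYP-D3(BJ)/def2-SVP, a rule that is off by 1.4 kcal/mol or less eight times out of ten; the lower member stays the lower in 214 of 259 pairs that can be ranked; for a single reaction energy the median shift is 2.2 kcal/mol, two times the difference's 0.8 kcal/mol or more; the 1.4 kcal/mol reflects how the differences scatter, not how accurate either level is. This pair's own difference changes by 0.2 kcal/mol between the two settings, within the rule's 1.4 kcal/mol; and the trimethylsiloxy member keeps the lower reaction energy from B3LYP-D3(BJ)/def2-SVP to ωB97M-V/def2-TZVP.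

How often such an estimate holds was counted on some computed cases of the class; for further cases it may hold less often.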